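Notes for later. Bonds to make and break, by label, starting from the drawing: `CC(C)(C)/[C:1]([C:9](=[OH+])[CH:6]=[CH2:2])=[CH:7]\Cl>>CC(C)(C)[C:1]1=[C:9](O)[CH+:6][CH2:2][C@H:7]1Cl`. As drawn, from left to right, this step is a Nazarov cyclisation.

To make: C2-C7, a new carbon-carbon bond. To break outright: none. C2-C6 drops to a single bond, and C1-C7 drops to a single bond.

The reactant is a cation, a protonated ketone. C9 is the carbonyl carbon, and its oxygen carries a hydrogen and the formal positive charge. Two alkenyl arms hang on C9. One arm is C6 and C2: C6 is a carbon with one hydrogen, and C2 is a methylene end with two hydrogens. The other arm is C1 and C7: C1 bears the tert-butyl group and no hydrogen, and C7 bears one hydrogen and the chlorine. Read as one chain, the carbons run C2, C6, C9, C1, C7, with C2 and C7 at its two ends. Those ends are the atoms to be joined: a bare methylene on one side, a chlorine-bearing carbon on the other.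

The product is a ring of five carbons, closed by C2-C7. C7 is now a ring carbon with the chlorine, one hydrogen and a defined configuration as drawn. C1 and C9 are the ends of the one drawn ring double bond, with the tert-butyl group on C1 and a hydroxyl group on C9. The formal positive charge is drawn on C6, which keeps its one hydrogen, and the oxygen is neutral.

The geometries come from B3LYP-D3(BJ)/def2-SVP; the barriers, electronic energies in the gas phase, count from the reactant at its lowest located minimum. This step's barrier is 17.0 kcal/mol at B3LYP/def2-SVP and 16.5 kcal/mol at B3LYP-D3(BJ)/def2-SVP: it moves by -0.5 kcal/mol. Among the 73 steps of its class computed alike the median move is -1.5 kcal/mol; between -2.3 kcal/mol and -0.6 kcal/mol lie eight of ten: this step lies over the upper end of that span. For a next step of this class computed alike: add the class's median to the barrier at B3LYP/def2-SVP and allow for 0.9 kcal/mol: in eight of ten or more of these steps the sum lay that near the barrier at B3LYP-D3(BJ)/def2-SVP. For this step the sum is 15.5 kcal/mol and the barrier at B3LYP-D3(BJ)/def2-SVP 16.5 kcal/mol: 1.0 kcal/mol apart, outside the allowance; with nothing added the two barriers lie 0.5 kcal/mol apart; this step is itself among the 73 steps counted.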